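Which groups sit on the reacting atoms of `C[CH:4]=[O:2].C[CH:7](O)[NH2:8]>>[H]/[N:8]=[C:7](/C)O.C[CH2:4][OH:2]`? You can read that off the drawing before you ask anything else. The class of this step gathers steps that start from two molecules, drawn from a public data set and recomputed alike, in each of which, as here, a carbon-hydrogen bond forms, a hydrogen-oxygen bond forms, a carbon-hydrogen bond breaks, a hydrogen-nitrogen bond breaks, a carbon-nitrogen single bond becomes a double bond and a carbon-oxygen double bond becomes a single bond. Of a structure only the changing bonds, and which of them have an atom in common, decide on membership; 9 non-hydrogen atoms is the largest member's size. Start with the molecule on the left, `C[CH:4]=[O:2]`, which is ethanal: C4 carries a methyl group and one hydrogen, and a double bond joins it to O2. Its partner, `C[CH:7]([NH2:8])O`, is an amino alcohol: C7 carries a methyl group, a hydroxyl group, the hydrogen H7 and the amino nitrogen N8, and N8 carries H8 and a second hydrogen. Which hydrogens change places, then? You have two to follow, H7 and H8. C7-H7 breaks and H7-C4 forms. N8-H8 breaks and H8-O2 forms. And what happens to the bonds between the heavy atoms? C7-N8 rises to a double bond and C4-O2 drops to a single bond. At the saddle point the reacting atoms form a ring of six atoms. What do you have at the end? One product is `[H]/[N:8]=[C:7](/C)O`, ethanimidic acid, in which N8 bears a single hydrogen. The other is `C[CH2:4][OH:2]`, ethanol, in which C4 now bears the former H7 and O2 bears the former H8. Both barriers are electronic energies in the gas phase, counted from the separated molecules, on geometries from B3LYP-D3(BJ)/def2-SVP. Between M06-2X/def2-TZVP and ωB97M-V/def2-TZVP this step's barrier moves by +0.8 kcal/mol: from 34.1 kcal/mol to 34.9 kcal/mol. Among the 47 steps of its class computed alike the median move is +1.3 kcal/mol; between +0.7 kcal/mol and +2.2 kcal/mol lie eight of ten: this step lies inside that span. For a next step of this class computed alike, add the class's median to its barrier at M06-2X/def2-TZVP and allow 0.9 kcal/mol either way for the barrier at ωB97M-V/def2-TZVP: of the steps counted, eight of ten or more bear that out. This step's own barriers, 34.1 kcal/mol at M06-2X/def2-TZVP and 34.9 kcal/mol at ωB97M-V/def2-TZVP, differ by 0.8 kcal/mol; adding the median gives 35.4 kcal/mol and leaves 0.5 kcal/mol: within the allowance. This step is one of the 47 steps counted.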